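In `O=[N+]([O-])/[CH:9]=[CH:8]/[CH:4]=[CH2:6].N#C[C:2](C#N)=[CH2:1]>>N#C[C:2]1(C#N)[CH2:6][CH:4]=[CH:8][C@@H:9]([N+](=O)[O-])[CH2:1]1` two new bonds have to be made, C6-C2 and C9-C1. C6-C4 drops to a single bond, C8-C9 drops to a single bond, C2-C1 drops to a single bond, and C4-C8 rises to a double bond. C1 and C6 are methylene ends; C9 carries the nitro group, and C2 carries the two cyano groups. The ring of the product as drawn has six carbon atoms: C2, C6, C4, C8, C9 and C1. As drawn, from left to right, this step is a Diels-Alder reaction.

The saddle point and the minima on both sides were optimised at B3LYP-D3(BJ)/def2-SVP, and every other level in this account is a single point on those geometries. At the saddle point the reacting atoms form a ring of six atoms. How high does this saddle point lie above the separated molecules? How far does that number differ from level to level? What does the reaction energy come to at each level?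

Unless the sentence names something else, read every energy as electronic energy at B3LYP-D3(BJ)/def2-SVP in the gas phase and every barrier as measured from the separated molecules. For the saddle point as optimised, the calculation has a barrier of 10.5 kcal/mol in electronic energy above the separated molecules at B3LYP-D3(BJ)/def2-SVP in the gas phase. With the dispersion term taken away and the basis set kept, the calculation on those same geometries gives a barrier of 20.3 kcal/mol in electronic energy above the separated molecules at B3LYP/def2-SVP//B3LYP-D3(BJ)/def2-SVP in the gas phase. Keeping the dispersion term and changing the basis set gives a barrier of 10.3 kcal/mol in electronic energy above the separated molecules at B3LYP-D3(BJ)/6-31G(d)//B3LYP-D3(BJ)/def2-SVP in the gas phase. Another functional on that same basis set gives a barrier of 13.0 kcal/mol in electronic energy above the separated molecules at M06-2X/6-31G(d)//B3LYP-D3(BJ)/def2-SVP in the gas phase. Two further levels share one basis set. The first of this pair gives a barrier of 11.1 kcal/mol in electronic energy above the separated molecules at PBE0-D3(BJ)/def2-TZVP//B3LYP-D3(BJ)/def2-SVP in the gas phase. The second of the pair gives a barrier of 17.5 kcal/mol in electronic energy above the separated molecules at ωB97X-D/def2-TZVP//B3LYP-D3(BJ)/def2-SVP in the gas phase.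

Now the reaction energies. The step comes out with a reaction energy of -41.1 kcal/mol in electronic energy between the separate, relaxed molecules of the two sides at B3LYP-D3(BJ)/def2-SVP in the gas phase. Taking the single points in the same order, the calculation has a reaction energy of -31.7 kcal/mol in electronic energy between the separate, relaxed molecules of the two sides at B3LYP/def2-SVP//B3LYP-D3(BJ)/def2-SVP in the gas phase, and then a reaction energy of -40.3 kcal/mol in electronic energy between the separate, relaxed molecules of the two sides at B3LYP-D3(BJ)/6-31G(d)//B3LYP-D3(BJ)/def2-SVP in the gas phase. Next stand a reaction energy of -48.0 kcal/mol in electronic energy between the separate, relaxed molecules of the two sides at M06-2X/6-31G(d)//B3LYP-D3(BJ)/def2-SVP in the gas phase and a reaction energy of -45.4 kcal/mol in electronic energy between the separate, relaxed molecules of the two sides at PBE0-D3(BJ)/def2-TZVP//B3LYP-D3(BJ)/def2-SVP in the gas phase. The pair closes with a reaction energy of -42.5 kcal/mol in electronic energy between the separate, relaxed molecules of the two sides at ωB97X-D/def2-TZVP//B3LYP-D3(BJ)/def2-SVP in the gas phase.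

Each single point can now be set against the geometry's own level, in the same order, beginning with the barrier and its dispersion term. At B3LYP-D3(BJ)/def2-SVP, in electronic energy, the D3(BJ) dispersion term lowers the barrier, counted from the separated molecules, by 9.8 kcal/mol. For the change of basis set, in electronic energy in the gas phase, the change from B3LYP-D3(BJ)/def2-SVP to B3LYP-D3(BJ)/6-31G(d)//B3LYP-D3(BJ)/def2-SVP moves the barrier, counted from the separated molecules, by 0.2 kcal/mol: the two values count as about the same. On the same basis set with another functional, in electronic energy in the gas phase, the change from B3LYP-D3(BJ)/def2-SVP to M06-2X/6-31G(d)//B3LYP-D3(BJ)/def2-SVP raises the barrier, counted from the separated molecules, by 2.5 kcal/mol. For the first of the pair that shares a basis set, in electronic energy in the gas phase, the change from B3LYP-D3(BJ)/def2-SVP to PBE0-D3(BJ)/def2-TZVP//B3LYP-D3(BJ)/def2-SVP moves the barrier, counted from the separated molecules, by 0.6 kcal/mol: the two values count as about the same. For the second of that pair, in electronic energy in the gas phase, the change from B3LYP-D3(BJ)/def2-SVP to ωB97X-D/def2-TZVP//B3LYP-D3(BJ)/def2-SVP raises the barrier, counted from the separated molecules, by 7.0 kcal/mol.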